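The bond to be made in `CCC/[CH:2]=[CH:4]/[CH2:1][O:9][C:6]#[N:3]>>CCC[C@H:2]([CH:4]=[CH2:1])[N:3]=[C:6]=[O:9]` is N3-C2, a new bond. O9-C1 is the bond that breaks. As drawn, from left to right, this step is a [3,3]-sigmatropic rearrangement of an allylic cyanate or thiocyanate to an isocyanate or isothiocyanate.

The reactant `CCC/[CH:2]=[CH:4]/[CH2:1][O:9][C:6]#[N:3]` is an open chain of six carbons with a cyanate group at one end. C1 is a methylene carbon that carries O9. O9 is joined by a single bond to C6, and C6 is joined by a triple bond to the terminal nitrogen N3, which bears no hydrogen. C4 bears one hydrogen and is joined to C1 by a single bond and to C2 by a double bond. C2 bears one hydrogen and the propyl group, and the double bond is drawn trans. The reactant has no stereocentre.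

Four further bonds change their order as drawn. C4-C2 drops to a single bond and C1-C4 rises to a double bond, so the carbon-carbon double bond moves along the allylic unit. N3-C6 drops from a triple to a double bond, and C6-O9 rises to a double bond. No bond of the propyl group changes. At the transition state, the reacting atoms C1, C4, C2, N3, C6 and O9 form a ring of six atoms.

The product `CCC[C@H:2]([CH:4]=[CH2:1])[N:3]=[C:6]=[O:9]` is an isocyanate. Its C2 now bears hydrogen, the propyl group, a vinyl group and N3, and it is a stereocentre, drawn as one configuration. C1 is now the terminal methylene of the vinyl group.

The geometries come from B3LYP-D3(BJ)/def2-SVP; the barriers, electronic energies in the gas phase, count from the reactant at its lowest located minimum. This step's barrier reads 13.5 kcal/mol at B3LYP-D3(BJ)/def2-SVP and 11.5 kcal/mol at B3LYP-D3(BJ)/def2-TZVP, a move by -2.0 kcal/mol. Of its class 165 steps are computed alike: for them that move has a median of -2.1 kcal/mol, and eight of ten lie between -2.6 kcal/mol and -0.8 kcal/mol: this step lies inside that span. What to allow for on a next step of this class computed alike: 1.3 kcal/mol around the barrier at B3LYP-D3(BJ)/def2-SVP with the class's median added, as in eight of ten or more of these steps. For this step the sum is 11.4 kcal/mol and the barrier at B3LYP-D3(BJ)/def2-TZVP 11.5 kcal/mol: 0.1 kcal/mol apart, within the allowance; without the median added the miss is 2.0 kcal/mol; this step is itself among the 165 steps counted.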